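`C[C@H:1]1[CH:7]=[C:8](C=O)[CH2:4][C:6]1=[O:3]>>C/[CH:1]=[CH:7]/[C:8](C=O)=[CH2:4].[C-:6]#[O+:3]`

`CC(=O)[C:8]1=[CH:7][C@H:1](C)[C:6](=[O:3])[CH2:4]1>>CC(=O)[C:8](/[CH:7]=[CH:1]/C)=[CH2:4].[C-:6]#[O+:3]`

One class holds both reactions shown: taken from left to right as drawn, either one is a cheletropic loss of carbon monoxide from a cyclic ketone to a diene.

The ring and the bond changes are the same in the formyl member and the acetyl member. On the left-hand side of each stands one molecule, a five-membered ring ketone with a double bond in the ring and a methyl group on a ring carbon. On the right-hand side stand two molecules: an open-chain diene and carbon monoxide. C1-C6 breaks and C4-C6 breaks, and the ring is gone. C6 and O3 make up the carbon monoxide, and C6-O3 rises to a triple bond. In the diene, C1-C7 rises to a double bond and C8-C4 rises to a double bond, while C7-C8 drops to a single bond. One group is changed: the formyl member carries a formyl group on C8, and the acetyl member carries an acetyl group on C8. That group sits directly on an atom whose bonds change. On the left-hand side, C8 is a ring carbon of the double bond, next to C4, one of the two atoms that part from C6. On the right-hand side, C8 is an inner carbon of the diene, next to C4 as the methylene end.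

What is compared throughout is the reaction energy at B3LYP-D3(BJ)/def2-SVP in the gas phase; neither kind of energy has structures of its own: structures and harmonic frequencies are those of B3LYP-D3(BJ)/def2-SVP; two reaction energies within 1.0 kcal/mol of each other are too close to call; otherwise the more negative one is named as the lower; for both members the reaction energy is taken between the separate, relaxed molecules of the two sides, right-hand side less left-hand side; the zero-point-corrected energy of a molecule is its electronic energy together with what its harmonic vibrations hold at absolute zero.

In electronic energy, 28.5 kcal/mol is computed as the reaction energy of the formyl member, 30.8 kcal/mol as that of the acetyl member; the difference comes to 2.3 kcal/mol, and the lower value belongs to the formyl member.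

For the reaction energy in the zero-point-corrected energy the calculation returns 24.4 kcal/mol for the formyl member and 26.8 kcal/mol for the acetyl member: a difference of 2.4 kcal/mol, and the formyl member lies lower.

The difference, the acetyl member's reaction energy less the formyl member's, is what a formal exchange would cost or give: the acetyl member's reaction forwards together with the formyl member's backwards.

The formyl member's reaction energy shifts by -4.1 kcal/mol between electronic energy and the zero-point-corrected energy; the acetyl member's shifts by -4.0 kcal/mol; the difference between the two changes by 0.1 kcal/mol, from +2.3 kcal/mol to +2.4 kcal/mol.

For 320 counted pairs from 264 reactions of the class, a reaction energy shifts by 4.1 kcal/mol in the median, a difference by 0.1 kcal/mol (sizes only); eight in ten differences change by 0.3 kcal/mol at most; 192 pairs can be ranked in electronic energy, and in the zero-point-corrected energy the ranking is unchanged in 178, reversed in none and lost, as too close, in 14; the pairs counted for the class include this pair.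

Given a further pair from this class, carry the difference in electronic energy over unchanged; eight times out of ten the difference in the zero-point-corrected energy lies within 0.3 kcal/mol of that; the ranking is kept in 178 of 192 ranked pairs; for a single reaction energy the median shift is 4.1 kcal/mol: at least twice a difference's 0.1 kcal/mol; the counts compare one setting with the other and give no verdict on the harmonic treatment.

For this pair the rule is off by 0.1 kcal/mol, a miss within the 0.3 kcal/mol that covers eight pairs in ten; the formyl member stays the lower member, in electronic energy and in the zero-point-corrected energy.

How often such an estimate holds was counted on some computed cases of the class; for further cases it may hold less often.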